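In `N[NH:5][N:3](O)[CH2:9][CH:7]=O>>O[N:3]=[CH2:9].N[NH:5][CH:7]=O`, N3 carries a hydroxyl group, N5 carries a terminal amino group and one hydrogen, C9 is a methylene carbon, and C7 is the carbon of an aldehyde group. The steps of one class all share one pattern of changing bonds between the same elements; in this step a carbon-nitrogen bond forms, a carbon-carbon bond breaks, a nitrogen-nitrogen bond breaks and a carbon-nitrogen single bond becomes a double bond; the members are steps that start from one molecule, taken from a public data set and computed anew. For the class it counts which bonds change and which of them share an atom, nothing else in the molecule; no member has more than 9 non-hydrogen atoms. The reactant `N[NH:5][N:3](O)[CH2:9][CH:7]=O` is an open chain that holds three nitrogen atoms in a row: the amino nitrogen, N5 and N3. N3 is also joined to C9, and C9 is joined to C7. N5 and C7 are therefore the two ends of the four-atom stretch N5, N3, C9, C7, and the aldehyde carbon is the atom that the nitrogen end must reach. All species are drawn neutral. In this step the new bond N5-C7 forms between those two ends. C9-C7 breaks and N3-N5 breaks, and C9-N3 rises to a double bond. At the saddle point, N3, N5, C7 and C9 form a ring of four atoms. Two molecules come out of the step. One is the oxime of formaldehyde, `[CH2:9]=[N:3]O`, in which N3 bears the hydroxyl group and a double bond to C9, and C9 is a terminal methylene carbon. The other is `N[NH:5][CH:7]=O`, in which N5 bears the amino group, one hydrogen and the formyl carbon C7. The two barriers told here count from the minimum at the reactant end of the path; in this class one molecule passes through the saddle point; all at B3LYP-D3(BJ)/def2-SVP, geometries and harmonic frequencies too, as an ideal gas at 298.15 K and 1 atm. To the electronic barrier are added the changes in zero-point energy and thermal enthalpy and the entropy term, which is minus the temperature times the change in entropy. This step's barrier is 47.6 kcal/mol in electronic energy and 47.2 kcal/mol in free energy: a correction of -0.4 kcal/mol. Four in five of 55 counted steps of the class show a correction from -4.3 kcal/mol to -1.0 kcal/mol, median -2.7 kcal/mol; this step's correction lies over that range. On a further step of the class take 2.7 kcal/mol off the electronic barrier and keep a margin of 1.7 kcal/mol: that held in at least four of five counted steps. Here: 44.9 kcal/mol with the median correction, 47.2 kcal/mol by the calculation: 2.3 kcal/mol apart, outside the margin. On the same geometries the more reliable ωB97M-V/def2-TZVP gives this step an electronic barrier of 56.9 kcal/mol.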